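`CC(=O)/[CH:4]=[N+:1](/C)[O-:6].N#CC[CH:3]=[CH2:7]`

Two bonds have to be made: C4-C3 forms and O6-C7 forms. That much is plain from `CC(=O)/[CH:4]=[N+:1](/C)[O-:6].N#CC[CH:3]=[CH2:7]>>CC(=O)[C@@H:4]1[N:1](C)[O:6][CH2:7][C@@H:3]1CC#N`. In `CC(=O)/[CH:4]=[N+:1](/C)[O-:6]` the carbon C4 carries the acetyl group and is doubly bonded to N1, which bears a methyl group, a formal positive charge and the negatively charged O6. In `N#CC[CH:3]=[CH2:7]` the alkene C3-C7 has a methylene end, C7, and a carbon C3 that holds the cyanomethyl group. C4-N1 drops to a single bond, and C3-C7 drops to a single bond as well. The product `CC(=O)[C@H]1[C@@H](CC#N)CON1C` is a saturated ring of five members in which the formal charges are gone.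

What does the saddle point look like? The reacting atoms form a ring of five atoms there, and its shape is exo, with the acetyl carbonyl group s-trans to the C4-N1 double bond. Where does this structure come from? It was optimised, like the minima on both sides, at B3LYP-D3(BJ)/def2-SVP in the gas phase; every other level named below is a single point on those structures.

A sceptic now wants to know what a barrier for this step is worth as a number. How high is it, counted from what, and how much does the answer depend on the level chosen? The convention has to be fixed at the outset: barriers are counted from the separated molecules; unless something else is named they are given in electronic energy, in the gas phase, at B3LYP-D3(BJ)/def2-SVP.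

The shifts come next, one level at a time. What does a change of level within the same basis set do? Set against B3LYP-D3(BJ)/def2-SVP, PBE0-D3(BJ)/def2-SVP//B3LYP-D3(BJ)/def2-SVP lowers the barrier, counted from the separated molecules, by 1.1 kcal/mol, both in electronic energy in the gas phase. And the level with the triple-zeta basis set? Set against B3LYP-D3(BJ)/def2-SVP, M06-2X/def2-TZVP//B3LYP-D3(BJ)/def2-SVP raises the barrier, counted from the separated molecules, by 5.2 kcal/mol, both in electronic energy in the gas phase. One level remains to be asked about. Set against B3LYP-D3(BJ)/def2-SVP, ωB97X-D/6-311+G(d,p)//B3LYP-D3(BJ)/def2-SVP raises the barrier, counted from the separated molecules, by 4.8 kcal/mol, both in electronic energy in the gas phase.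

With the shifts known, what are the barriers themselves? At its own geometry level the step has a 9.6 kcal/mol barrier in electronic energy above the separated molecules at B3LYP-D3(BJ)/def2-SVP in the gas phase. The single point that keeps the basis set yields an 8.5 kcal/mol barrier in electronic energy above the separated molecules at PBE0-D3(BJ)/def2-SVP//B3LYP-D3(BJ)/def2-SVP in the gas phase. Then comes a 14.9 kcal/mol barrier in electronic energy above the separated molecules at M06-2X/def2-TZVP//B3LYP-D3(BJ)/def2-SVP in the gas phase. The remaining single point returns a 14.4 kcal/mol barrier in electronic energy above the separated molecules at ωB97X-D/6-311+G(d,p)//B3LYP-D3(BJ)/def2-SVP in the gas phase.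

What of the energy between the two sides of the reaction, in the same order of levels? The calculation finds a -26.2 kcal/mol reaction energy in electronic energy between the separate, relaxed molecules of the two sides at B3LYP-D3(BJ)/def2-SVP in the gas phase. Beside it stands a -33.4 kcal/mol reaction energy in electronic energy between the separate, relaxed molecules of the two sides at PBE0-D3(BJ)/def2-SVP//B3LYP-D3(BJ)/def2-SVP in the gas phase. The third entry is a -29.9 kcal/mol reaction energy in electronic energy between the separate, relaxed molecules of the two sides at M06-2X/def2-TZVP//B3LYP-D3(BJ)/def2-SVP in the gas phase. The series closes with a -29.1 kcal/mol reaction energy in electronic energy between the separate, relaxed molecules of the two sides at ωB97X-D/6-311+G(d,p)//B3LYP-D3(BJ)/def2-SVP in the gas phase.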